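`CC[C@@H:2]1[C:5](=O)[C:3](OC)=[C:1]1OC`

Read the drawn rings before anything else. Both reactants are a four-membered ring: C5 is the carbonyl carbon, C1 and C3 share the ring double bond and each carries a methoxy group, and C2 is the saturated carbon between C1 and C5. The ethyl member is `CC[C@@H:2]1[C:5](=O)[C:3](OC)=[C:1]1OC` and the phenoxy member is `CO[C:3]1=[C:1](OC)[C@@H:2](Oc2ccccc2)[C:5]1=O`. Only the group on C2 differs. C5-C2 breaks, so the varied group sits directly on an atom that loses a bond. C1-C2 rises to a double bond, C3-C1 drops to a single bond, and C5-C3 rises to a double bond. The ring opens to a ketene in both cases: `CC/C=C(\OC)C(=C=O)OC` for ethyl, `COC(=C=O)/C(=C/Oc1ccccc1)OC` for phenoxy.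

The forecaster reasoned that an ethyl group on C2 would do little for the breaking bond. The forecaster pictured the phenoxy oxygen as a lone-pair donor on C2 that would feed into the breaking bond and steady the twisting transition state. It expected the phenoxy member to have the lower barrier. It reasoned that part of the oxygen's donation would go into the phenyl ring, and it judged that this would limit the gap.

Barriers are counted from the minimum at the reactant end of the path; unless something else is named they are given in electronic energy, in the gas phase, at ωB97M-V/def2-TZVP//B3LYP-D3(BJ)/def2-SVP. The blind forecast that the phenoxy member would have the lower barrier holds: the barrier in electronic energy above the minimum at the reactant end of the path at ωB97M-V/def2-TZVP//B3LYP-D3(BJ)/def2-SVP in the gas phase for the phenoxy member, 29.3 kcal/mol, is lower than that for the ethyl member, 31.1 kcal/mol. On the size of the gap, the blind forecast of 5.0 kcal/mol for the gap by which the phenoxy member would lie below the other, both barriers taken in electronic energy above the minimum at the reactant end of the path at ωB97M-V/def2-TZVP//B3LYP-D3(BJ)/def2-SVP in the gas phase, came out 3.2 kcal/mol too large. In the calculation, the barrier in electronic energy above the minimum at the reactant end of the path at ωB97M-V/def2-TZVP//B3LYP-D3(BJ)/def2-SVP in the gas phase of the ethyl member lies 1.8 kcal/mol above that of the phenoxy member.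

Now the saddle points of the two members: by bond order is meant the Wiberg bond order in the IAO basis, by charge the IAO charge, at B3LYP-D3(BJ)/def2-SVP. The transition state is late in both members. What charge sits on C2, the atom that carries the varied group? The charge on C2 at the transition state of the phenoxy member, -0.03 e, is more positive than that at the transition state of the ethyl member, -0.22 e. And at C5, the other atom of the breaking bond? The ethyl member shows a charge of 0.33 e on C5 at the transition state of the ethyl member, and the phenoxy member shows a charge of 0.31 e on C5 at the transition state of the phenoxy member.

As for where each opening ends, the reaction energy in electronic energy between the minima at the two ends of the path at ωB97M-V/def2-TZVP//B3LYP-D3(BJ)/def2-SVP in the gas phase for the phenoxy member, 21.1 kcal/mol, is higher than that for the ethyl member, 19.9 kcal/mol. One more pair of barriers belongs beside these. The ethyl member has a barrier of 27.3 kcal/mol in electronic energy above the minimum at the reactant end of the path at B3LYP-D3(BJ)/def2-SVP in the gas phase for the ethyl member. The phenoxy member has a barrier of 24.2 kcal/mol in electronic energy above the minimum at the reactant end of the path at B3LYP-D3(BJ)/def2-SVP in the gas phase for the phenoxy member.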